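The diene `F/[CH:4]=[CH:8]/[CH:7]=[CH2:6]` is a chain of four carbons, C4, C8, C7 and C6. A fluorine sits on C4 at one end of the chain, and C6 at the other end is a methylene carbon. The dienophile `O=C1N(C2CC2)C(=O)[CH:1]=[CH:3]1` is a five-membered imide ring whose nitrogen bears a cyclopropyl group. Its carbon-carbon double bond lies between C1 and C3, and each of these two carbons is bonded to a carbonyl group. Two bonds form when the molecules join: C6-C3 forms and C4-C1 forms. C7-C8 rises to a double bond. C6-C7 drops to a single bond, C8-C4 drops to a single bond and C3-C1 drops to a single bond. The new ring consists of C1, C3, C6, C7, C8 and C4, and it shares C1 and C3 with the imide ring. The fluorine stays on C4, which is now bonded to C1. The two forming bonds are thus inequivalent as drawn: one reaches the carbon that bears fluorine and the other reaches the methylene carbon.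

The same list of bonds applies to both paths, which go by the names exo and endo. The exo path leads to `O=C1N(C2CC2)C(=O)[C@@H:1]2[C@@H:4](F)[CH:8]=[CH:7][CH2:6][C@H:3]12` and the endo path leads to `O=C1N(C2CC2)C(=O)[C@@H:1]2[C@H:4](F)[CH:8]=[CH:7][CH2:6][C@H:3]12`, two drawings that differ in the configuration at C4.

The forecaster reasoned that in the endo arrangement the two carbonyl carbons would lie over C7 and C8. It reasoned that the carbonyl groups would then overlap with the developing double bond. The forecaster thought that a cyclic imide should show this overlap at its strongest because its ring would hold both carbonyl groups rigidly. The forecaster judged that the fluorine on C4 would be too small to offset this overlap. The exo arrangement was expected to lose the overlap and to gain little in return. The forecaster assumed that the cyclopropyl group would affect both paths equally because it would be remote from the forming bonds. The forecaster expected that the endo path would have the lower barrier and guessed a value for the gap between the two barriers.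

The level is ωB97M-V/def2-TZVP//B3LYP-D3(BJ)/def2-SVP in the gas phase and the energies are given in electronic energy, unless something else is named; a barrier is counted from the separated molecules. On the order of the two paths, the blind forecast that the endo path would have the lower barrier holds: the barrier in electronic energy above the separated molecules at ωB97M-V/def2-TZVP//B3LYP-D3(BJ)/def2-SVP in the gas phase on the exo path, 15.6 kcal/mol, is higher than that on the endo path, 12.5 kcal/mol. The blind forecast of 2.0 kcal/mol for the gap by which the endo path would lie below the other, both barriers taken in electronic energy above the separated molecules at ωB97M-V/def2-TZVP//B3LYP-D3(BJ)/def2-SVP in the gas phase, came out 1.1 kcal/mol too small, which counts as a hit. In the calculation, the barrier in electronic energy above the separated molecules at ωB97M-V/def2-TZVP//B3LYP-D3(BJ)/def2-SVP in the gas phase of the exo path lies 3.1 kcal/mol above that of the endo path. The endo path is favoured over the exo path, of the paths computed.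

The next question concerns the structures that carry these barriers. The reacting atoms form a ring of six atoms at the transition state of each path, exo and endo alike, and its two forming bonds are the distances to look at. C6-C3 at the exo transition state, 2.23 Å, is shorter than C4-C1, 2.33 Å. On the other path, C4-C1 at the endo transition state, 2.32 Å, is longer than C6-C3, 2.22 Å. To compare how far each bond has changed, a measure is needed, and the bond orders are of Wiberg's kind, in the IAO basis, at B3LYP-D3(BJ)/def2-SVP. Setting the two saddle points side by side, the two paths are about the same in the C6-C3 distance, the C4-C1 distance, the share of its change in bond order that C6-C3 has made and the share of its change in bond order that C4-C1 has made, all at the transition state. As to their place along the reaction coordinate, the transition state is early in both paths.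

Beyond the saddle points stand the two products drawn above. For this pair, the reaction energy in electronic energy between the separate, relaxed molecules of the two sides at ωB97M-V/def2-TZVP//B3LYP-D3(BJ)/def2-SVP in the gas phase on the endo path, -49.3 kcal/mol, and that on the exo path, -49.4 kcal/mol, are about the same. A second pair of barriers comes from the method used for the geometries, and there the barrier in electronic energy above the separated molecules at B3LYP-D3(BJ)/def2-SVP in the gas phase on the exo path, 8.7 kcal/mol, is higher than that on the endo path, 5.6 kcal/mol.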